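At first look, `CC[C:5]#[N+:1][N-:3]C.C[Si](C)(C)[C:9]#[CH:4]>>CC[c:5]1[n:1][n:3](C)[c:9]([Si](C)(C)C)[cH:4]1` is a ring closure: two open molecules go to one five-membered ring. As drawn, from left to right, this step is a 1,3-dipolar cycloaddition of a nitrile imine to an alkyne. Partner A is `CC[C:5]#[N+:1][N-:3]C`, which bears N1, N3 and C5, and partner B is `[CH:4]#[C:9][Si](C)(C)C`, which bears C4 and C9. In the product the ethyl group stands on C5, the methyl group on N3 and the trimethylsilyl group on C9, while C4 keeps its hydrogen. The new bonds that close the ring are C5-C4 and N3-C9.

The forecaster reasoned that closing this ring should release a great deal of energy, and that the transition state should therefore come early. It reasoned that C5 would be the more electrophilic end of partner A and would attack the unsubstituted carbon C4. The forecaster argued that the silyl group on C9 and the methyl group on N3 should get in each other's way. It concluded that N3-C9 should trail C5-C4 and that the C5-C4 distance should be clearly the shorter of the two at the transition state. The forecaster thought that a high-lying linear dipole should pay little for distortion. It judged that the alkyne was unactivated and that the ethyl group would add some demand for room. The forecaster assumed that the loss of entropy on joining two molecules would count in a free-energy barrier. The forecaster concluded that these effects should meet in one figure for the barrier.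

Now to the structure at the top of the pass. The optimised geometry has C5-C4 at 2.21 Å at the transition state. The forecast of 2.20 Å for C5-C4 turned out 0.01 Å too short, which counts as a hit. At the silicon-bearing end stands N3-C9 at 2.70 Å. The forecast of 2.50 Å for N3-C9 turned out 0.20 Å too short. For scale, the path ends with C5-C4 at 1.42 Å at the product end of the path and N3-C9 at 1.37 Å.

By bond order is meant the Wiberg bond order in the IAO basis, by charge the IAO charge, at B3LYP-D3(BJ)/def2-SVP. How far have the bonds come at that point? The two new links carry a bond order of 0.25 for C5-C4 at the transition state and a bond order of 0.14 for N3-C9. The two drawn triple bonds carry a bond order of 2.06 for C5-N1 and a bond order of 2.66 for C4-C9. C5-C4 has made 19% of its change in bond order, and N3-C9 has made 12% of its change in bond order. The two forming bonds have made 15% of their change in bond order on average. On where the saddle point sits along the path, the blind forecast that the transition state would be early holds: the saddle point is early. The motion across the pass has a single imaginary frequency of 332i cm-1, and in it C5-C4 makes up 88% of the stretching of the two forming bonds in the imaginary mode.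

Next comes the bill for getting there. Here the level is ωB97M-V/def2-TZVP//B3LYP-D3(BJ)/def2-SVP in the gas phase, energies are told in free energy (low modes after Grimme, 1 atm) and a barrier is measured from the separated molecules, save where something else is named. For bending the two molecules into their saddle-point shapes, the electronic distortion energy of partner A at B3LYP-D3(BJ)/def2-SVP in the gas phase, 8.4 kcal/mol, is larger than that of partner B, 4.4 kcal/mol. Against that cost stands an electronic interaction energy of -12.0 kcal/mol between the two distorted partners at the transition state at B3LYP-D3(BJ)/def2-SVP in the gas phase. Charge has started to cross in the same structure: partner A has given up 0.05 e of charge at the transition state, and partner B has taken up 0.05 e of charge at the transition state. As for the frontier orbitals, the gap from the HOMO of partner B to the LUMO of partner A at B3LYP-D3(BJ)/def2-SVP, 7.2 eV, is larger than the gap from the HOMO of partner A to the LUMO of partner B at B3LYP-D3(BJ)/def2-SVP, 6.1 eV.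

Over the whole step the result is a reaction energy that comes to -86.9 kcal/mol in free energy (low modes after Grimme, 1 atm) between the separate, relaxed molecules of the two sides at ωB97M-V/def2-TZVP//B3LYP-D3(BJ)/def2-SVP in the gas phase. For the height of the pass, the calculation gives a 19.3 kcal/mol barrier in free energy (low modes after Grimme, 1 atm) above the separated molecules at ωB97M-V/def2-TZVP//B3LYP-D3(BJ)/def2-SVP in the gas phase. The blind forecast of 18.0 kcal/mol for the barrier in free energy (low modes after Grimme, 1 atm) above the separated molecules at ωB97M-V/def2-TZVP//B3LYP-D3(BJ)/def2-SVP in the gas phase turned out 1.3 kcal/mol too low, which counts as a hit.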